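`O=C1C[C:3]2(C1)[O:8][CH2:9]2`

The spiro carbon C3 in `O=C1C[C:3]2(C1)[O:8][CH2:9]2>>O=C1C[CH:3]([O+:8]=[CH-:9])C1` carries O8 and C9 of an epoxide and two methylene groups of a cyclobutanone. Its class: steps of two public data sets, computed anew, in which bonds between the same elements form, break and change their order in the same pattern. The reactant is a spiro compound, in which a single carbon is shared by a three-membered ring and a four-membered ring. The three-membered ring consists of the spiro carbon, one oxygen and one methylene carbon. The four-membered ring holds a ketone carbonyl group, and a methylene group on each side links the carbonyl carbon to the spiro carbon. C3 bears no hydrogen in the reactant. C9 is the methylene carbon of the epoxide and bears two hydrogens, one of which is H9. The ketone group carries no label, and it is drawn the same on both sides of the arrow. H9 passes from one epoxide carbon to the other: C9-H9 breaks and C3-H9 forms. In the same step C3-C9 breaks, and this opens the epoxide. C9-O8 rises to a double bond. The product keeps the cyclobutanone, and its former spiro carbon C3 now bears the former H9 and O8. New on that oxygen is a terminal carbon with a single hydrogen, doubly bonded to it, and the drawing puts a formal positive charge on O8 and a formal negative charge on C9. The reactant is drawn with no formal charges. At the saddle point three of the four named atoms form a ring, and a bond that changes lies outside that ring. Geometries from B3LYP-D3(BJ)/def2-SVP; on them electronic energies in the gas phase, barriers from the minimum at the reactant end of the path. This step's barrier reads 82.1 kcal/mol at B3LYP/def2-SVP and 81.7 kcal/mol at B3LYP-D3(BJ)/def2-SVP, a move by -0.4 kcal/mol. The class's own record, 223 steps computed alike: a median move of -0.3 kcal/mol, eight of ten from -0.6 kcal/mol to +0.2 kcal/mol: this step lies inside that span. A small median move, -0.3 kcal/mol: what counts on a next step of this class computed alike is the allowance, 0.5 kcal/mol around the barrier at B3LYP/def2-SVP with the median added: it held in eight of ten or more of these steps. For this step too the sum came within the allowance: 81.8 kcal/mol, 0.1 kcal/mol from its barrier at B3LYP-D3(BJ)/def2-SVP; taken as it is, the barrier at B3LYP/def2-SVP misses that at B3LYP-D3(BJ)/def2-SVP by 0.4 kcal/mol; this step is itself among the 223 steps counted.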